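Two bonds have to break in `C[C@@H:7]1[CH:2]=[C:9](Br)[CH2:5][C:6](=O)[O:4]1>>C/[CH:7]=[CH:2]\[C:9](Br)=[CH2:5].O=[C:6]=[O:4]`: C5-C6 and C7-O4. Three others gain order. C5-C9 rises to a double bond, C2-C7 rises to a double bond, and O4-C6 rises to a double bond, while C9-C2 drops to a single bond. The drawn ring is six-membered, made up of C7, C2, C9, C5, C6 and O4, with the methyl group on C7 and the bromine on C9. Opening it at both broken bonds releases `O=C=O` and leaves the diene `C=C(Br)/C=C\C`. The step drawn here, read from left to right, is a retro-hetero-Diels-Alder loss of carbon dioxide from a 3,6-dihydro-2-pyranone to a diene.

The saddle point and the minima on both sides were optimised at B3LYP-D3(BJ)/def2-SVP, and three further levels are single points on those geometries. How high is the barrier of this step, and how far does the number differ from level to level? What does the reaction energy come to at each of them?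

As to the convention, energies are given in electronic energy at B3LYP-D3(BJ)/def2-SVP in the gas phase, unless something else is named, and a barrier is counted from the reactant at its lowest located minimum.

The single points begin with the one that keeps the basis set of the geometry's own level. Set against B3LYP-D3(BJ)/def2-SVP, PBE0-D3(BJ)/def2-SVP//B3LYP-D3(BJ)/def2-SVP raises the barrier, counted from the reactant at its lowest located minimum, by 5.3 kcal/mol, both in electronic energy in the gas phase. The next single point changes the basis set as well. Set against B3LYP-D3(BJ)/def2-SVP, M06-2X/def2-TZVP//B3LYP-D3(BJ)/def2-SVP raises the barrier, counted from the reactant at its lowest located minimum, by 7.9 kcal/mol, both in electronic energy in the gas phase. The last of the three has that same basis set. Set against B3LYP-D3(BJ)/def2-SVP, ωB97M-V/def2-TZVP//B3LYP-D3(BJ)/def2-SVP raises the barrier, counted from the reactant at its lowest located minimum, by 6.7 kcal/mol, both in electronic energy in the gas phase.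

Now the barriers themselves, in the same order. The loss of carbon dioxide from this ring carries a barrier in electronic energy above the reactant at its lowest located minimum at B3LYP-D3(BJ)/def2-SVP in the gas phase that comes to 42.5 kcal/mol. Then comes a barrier in electronic energy above the reactant at its lowest located minimum at PBE0-D3(BJ)/def2-SVP//B3LYP-D3(BJ)/def2-SVP in the gas phase that comes to 47.8 kcal/mol. The calculation continues with a barrier in electronic energy above the reactant at its lowest located minimum at M06-2X/def2-TZVP//B3LYP-D3(BJ)/def2-SVP in the gas phase that comes to 50.3 kcal/mol. The series closes with a barrier in electronic energy above the reactant at its lowest located minimum at ωB97M-V/def2-TZVP//B3LYP-D3(BJ)/def2-SVP in the gas phase that comes to 49.1 kcal/mol.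

The two sides of the reaction remain to be compared, again in that order. The step has a reaction energy in electronic energy between the separate, relaxed molecules of the two sides at B3LYP-D3(BJ)/def2-SVP in the gas phase that comes to 5.7 kcal/mol. Beside it stands a reaction energy in electronic energy between the separate, relaxed molecules of the two sides at PBE0-D3(BJ)/def2-SVP//B3LYP-D3(BJ)/def2-SVP in the gas phase that comes to 12.5 kcal/mol. Next comes a reaction energy in electronic energy between the separate, relaxed molecules of the two sides at M06-2X/def2-TZVP//B3LYP-D3(BJ)/def2-SVP in the gas phase that comes to 4.8 kcal/mol. The final entry is a reaction energy in electronic energy between the separate, relaxed molecules of the two sides at ωB97M-V/def2-TZVP//B3LYP-D3(BJ)/def2-SVP in the gas phase that comes to 5.1 kcal/mol.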